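I start with the rings. A benzene ring sits on the nitrogen of a five-membered pyrrole ring, and one vinylic carbon links that pyrrole to another five-membered ring holding sulfur and nitrogen. `[CH3:8][c:6]1[n:7]([c:2](c(/C=C2\S/C(N(C)C2=O)=N\C)c1)[CH3:4])-[c:3]1[cH:5]ccc[c:1]1[CH3:10]` The moving part is N7-C3, the single bond from the pyrrole nitrogen to the benzene carbon. The step is the passage of two joined aromatic rings through a common plane. Of the four atoms beside the axis, C6 bears a methyl group, C2 bears a methyl group, C1 bears a methyl group and C5 bears a hydrogen.

The forecaster read the flanking groups first and judged that they pushed the rings towards a perpendicular start, with weak nitrogen-to-aryl conjugation unable to compete and the benzene methyl making the faces slightly unequal. In the flat form, the forecaster reckoned, the methyl on C6 met the hydrogen on C5 in a moderate clash, while the meeting of the methyls on C2 and C1 dominated. The five-membered ring splayed its substituents outward, which seemed to leave more room than a biaryl built of six-membered rings. Stretching of N7-C3 and out-of-plane bending of both rings, with the methyls going to opposite faces, looked like further relief. Against that, the vinylic substituent beside the methyl on C2 buttressed it, and the conjugation gained at planarity offered little help. The forecaster settled on a substantial barrier, below that of a biphenyl with the same flanking load yet enough for slow rotation.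

Now the calculation. The origin of both geometries and energies is OrbMol v2, a neural network potential. I take the geometry first. At the top of the barrier the angle between the two ring planes comes to 11°; it is about 85° in the starting form and about 85° in the final form. The forecast of 85° for the twist at the start met the computed value. The torsion angle C6-N7-C3-C1 measures 178° at the top of the barrier. At the top of the barrier C6 faces C5 and C2 faces C1. I look at each edge of the ring pair. Where C6 passes C5, the nearest approach is H8···H5 at 1.88 Å. On the edge where C2 faces C1, the closest contact at the top of the barrier is H4···H10 at 1.96 Å. I follow the axis and its neighbours. N7-C3 is 1.45 Å at the top of the barrier, against 1.43 Å in the starting form and 1.43 Å in the final form. The angle N7-C3-C1 goes from 119° through 129° at the top of the barrier to 119°. Next I want the cost. Barriers start from the starting minimum, in gas-phase electronic energy, save where noted. I get a barrier of 36.4 kcal/mol in electronic energy. One starting conformer lies behind the barrier. Beside it stands a free energy barrier of 39.9 kcal/mol at 298 K (low modes after Grimme). End minus start comes to 0.0 kcal/mol in electronic energy, and the two count as level. In free energy at 298 K the end lies at 0.2 kcal/mol against the start. The potential stands in for ωB97M-V/def2-TZVPD. Then I score my energy call. The guess of 21.0 kcal/mol for the barrier in electronic energy lay 15.4 kcal/mol too low. The passage with C6 facing C1 was not computed.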